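`c1cc[c:4]2[c:9](c1)[C@H:1](c1ncco1)[CH2:6]2>>c1cc[c:4](=[CH2:6])/[c:9](=[CH:1]/c2ncco2)c1`

`c1c[c:9]2[c:4]([cH:7][cH:8]1)[CH2:6][C@H:1]2C1CC1>>c1c/[c:9](=[CH:1]\C2CC2)[c:4](=[CH2:6])[cH:7][cH:8]1`

Each of the two reactions drawn here, read from left to right, is an electrocyclic ring opening of a cyclobutene.

The single change between the two structures is the group on C1: an oxazol-2-yl group in the oxazol-2-yl member, a cyclopropyl group in the cyclopropyl member. Each reactant is a benzene ring fused to a four-membered carbon ring, whose atoms are C1, C6, C4 and C9. C4 and C9 are the fusion atoms and belong to both rings; C6 is a methylene carbon; C1 is a stereocentre with one hydrogen. The oxazol-2-yl group is a five-membered ring holding one oxygen and one nitrogen, attached through the carbon between those two atoms. The cyclopropyl group is a three-membered carbon ring, attached through one of its carbons. In both members C6-C1 breaks and no new bond forms, so the changed group stands directly on an atom that loses a bond. C6-C4 rises to a double bond, C9-C1 rises to a double bond, and C9-C4 drops to a single bond. Each product is a six-membered carbon ring with two exocyclic double bonds on neighbouring atoms: C4 carries the methylene carbon C6, and C9 carries C1 with its hydrogen and its group.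

All barriers here are electronic energies in the gas phase; a gap is called only where it is larger than 1.0 kcal/mol; the zero of both barriers is the reactant at its lowest located minimum; both levels use one set of geometries, optimised at B3LYP-D3(BJ)/def2-SVP. For the oxazol-2-yl member the barrier at B3LYP-D3(BJ)/def2-SVP is 32.7 kcal/mol, for the cyclopropyl member it is 37.3 kcal/mol: the oxazol-2-yl member has the lower barrier, by 4.6 kcal/mol. The barriers at B3LYP-D3(BJ)/def2-TZVP are 30.4 kcal/mol for the oxazol-2-yl member and 34.3 kcal/mol for the cyclopropyl member; the oxazol-2-yl member's is the lower by 3.9 kcal/mol. From B3LYP-D3(BJ)/def2-SVP to B3LYP-D3(BJ)/def2-TZVP the oxazol-2-yl member's barrier moves by -2.3 kcal/mol and the cyclopropyl member's by -3.0 kcal/mol; the gap between the two, counted as the cyclopropyl member's barrier less the oxazol-2-yl member's, changes from +4.6 kcal/mol to +3.9 kcal/mol, by 0.7 kcal/mol. For the 177 pairs counted in this class, which 120 reactions make up, the sizes of the moves have these medians: 2.2 kcal/mol for a barrier, 0.1 kcal/mol for a gap; for eight of ten gaps the move is 0.4 kcal/mol or less; the order that is called at B3LYP-D3(BJ)/def2-SVP, in 110 pairs, stands at B3LYP-D3(BJ)/def2-TZVP in 98, is turned round in none and is too close to call in 12; the count takes in this pair too. Should a further pair of this class come up, the gap at B3LYP-D3(BJ)/def2-SVP carries over to B3LYP-D3(BJ)/def2-TZVP as it is, within 0.4 kcal/mol in eight cases of ten; the barriers themselves move at least twice as far: 2.2 kcal/mol in the median against 0.1 kcal/mol; these numbers are on the change of level alone, not on how true either level is. The gap of this pair moves by 0.7 kcal/mol, which lies beyond the 0.4 kcal/mol that covers eight cases of ten; the order of the two holds, with the oxazol-2-yl member the lower at B3LYP-D3(BJ)/def2-SVP as at B3LYP-D3(BJ)/def2-TZVP.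

How often such an estimate holds was counted on some computed cases of the class; for further cases it may hold less often.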